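`COc1ccc([CH:2]=[N+:4]=[N-:7])cc1.FC(F)(F)[C:5]#[CH:3]`

The bonds change within a ring of five atoms: C2, N4 and N7 of the diazo compound `COc1ccc([CH:2]=[N+:4]=[N-:7])cc1`, and C3 and C5 of the alkyne `FC(F)(F)[C:5]#[CH:3]`. C2 carries the methoxyphenyl group and a hydrogen, N4 is drawn with a positive and N7 with a negative formal charge. C5 bears the trifluoromethyl group and C3 a hydrogen. Two bonds form in the step. C2-C3 forms between the diazo carbon and the unsubstituted end of the alkyne. N7-C5 forms between the terminal nitrogen and the substituted end. C2-N4 drops to a single bond, and the triple bond C3-C5 becomes the double bond of the ring. The product is `COc1ccc([C@@H:2]2[N:4]=[N:7][C:5](C(F)(F)F)=[CH:3]2)cc1`.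

How high is the saddle point of this ring closure, and from which zero is the height taken? A convention has to be fixed at this point: the level is ωB97M-V/def2-TZVP//B3LYP-D3(BJ)/def2-SVP in the gas phase and the energies are given in electronic energy, unless something else is named; a barrier is counted from the separated molecules. For the approach of the two free partners the calculation gives a barrier of 10.1 kcal/mol in electronic energy above the separated molecules at ωB97M-V/def2-TZVP//B3LYP-D3(BJ)/def2-SVP in the gas phase.

The two molecules also form a complex ahead of the saddle point, and this complex is a second starting point of the count. From there the same saddle point shows a barrier of 14.0 kcal/mol in electronic energy above the complex of the two partners at ωB97M-V/def2-TZVP//B3LYP-D3(BJ)/def2-SVP in the gas phase. How far apart do the two zeros lie at the level of the geometry itself? There, counted from the complex of the two partners the barrier in electronic energy at B3LYP-D3(BJ)/def2-SVP in the gas phase is 5.7 kcal/mol higher than counted from the separated molecules. One caution: in a basis of this size each partner borrows the other's basis functions once the two are close, which lowers the complex and the transition state by a few kcal/mol against the separated molecules (basis-set superposition).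

What do other levels give for the same geometries? Set side by side, the barrier in electronic energy above the separated molecules in the gas phase, always with the saddle point and the minima on both sides as optimised at B3LYP-D3(BJ)/def2-SVP, comes to 7.3 kcal/mol at B3LYP-D3(BJ)/def2-SVP, 9.2 kcal/mol at B3LYP-D3(BJ)/def2-TZVP, 9.3 kcal/mol at M06-2X/6-311+G(d,p), 11.7 kcal/mol at M06-2X/def2-TZVP and 10.1 kcal/mol at ωB97M-V/def2-TZVP. Each result can be read as a shift against the level of the geometry. With the basis set alone exchanged, in electronic energy in the gas phase, the change from B3LYP-D3(BJ)/def2-SVP to B3LYP-D3(BJ)/def2-TZVP//B3LYP-D3(BJ)/def2-SVP raises the barrier, counted from the separated molecules, by 2.0 kcal/mol. With another functional, in electronic energy in the gas phase, the change from B3LYP-D3(BJ)/def2-SVP to M06-2X/6-311+G(d,p)//B3LYP-D3(BJ)/def2-SVP raises the barrier, counted from the separated molecules, by 2.0 kcal/mol. For the same functional in the other basis, in electronic energy in the gas phase, the change from B3LYP-D3(BJ)/def2-SVP to M06-2X/def2-TZVP//B3LYP-D3(BJ)/def2-SVP raises the barrier, counted from the separated molecules, by 4.5 kcal/mol.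

The last variable is the medium, treated by continuum models of two solvents. For toluene, going from the gas phase to a conductor-like polarizable continuum model of toluene at B3LYP-D3(BJ)/def2-SVP, in electronic energy, moves the barrier, counted from the separated molecules, by 0.1 kcal/mol, which counts as about the same. In the second model of the same solvent, going from the gas phase to the SMD (solvation model based on density) continuum model of toluene at B3LYP-D3(BJ)/def2-SVP, in electronic energy, moves the barrier, counted from the separated molecules, by 0.5 kcal/mol, which counts as about the same. For acetonitrile, going from the gas phase to a conductor-like polarizable continuum model of acetonitrile at B3LYP-D3(BJ)/def2-SVP, in electronic energy, moves the barrier, counted from the separated molecules, by 0.0 kcal/mol, which counts as about the same. Finally, going from the gas phase to the SMD (solvation model based on density) continuum model of acetonitrile at B3LYP-D3(BJ)/def2-SVP, in electronic energy, moves the barrier, counted from the separated molecules, by 0.9 kcal/mol, which counts as about the same.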